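Let us take this case from the side of somebody who had no computer at hand. What could the forecaster see? The drawn structures, the bonds that change, and the question. What could it not see? Any number of the calculation.

Here is the reactant, `[H]/[N:8]=[CH:7]/[CH:6](N)[C:1](N)(O)[OH:4]`. Follow the labels with me. H4 stands on O4, O4 is bonded to C1, C1 to C6, C6 to C7, and C7 carries the imine nitrogen N8. Count the atoms from H4 round to N8 and you have six, so a ring of six reacting atoms can close. The products are `N[C:1](=[O:4])O` and `N/[CH:6]=[CH:7]/[NH2:8]`. What must happen on the way? N8-H4 forms. O4-H4 breaks. C1-C6 breaks, and that cuts the molecule into its two fragments. C1-O4 rises to a double bond, C7-C6 rises to a double bond, and N8-C7 drops to a single bond.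

Now the forecast. The forecaster pictured all of this as one cyclic fragmentation of the retro-ene kind. How high would the barrier be? The forecaster reasoned that turning a hydroxyl group on C1 into a carbonyl should be strongly favourable. It thought that the fragment leaving with C1 would be a stable one. The forecaster argued that the amino group on C6 should support the developing double bond. It reasoned that N8 should be a reasonably basic place for the proton to land. The forecaster concluded that the barrier should lie below that of a plain hydrocarbon case of the same kind.

And the geometry? The forecaster assumed that transition states of this kind would be fairly synchronous. It expected the bond between C1 and C6 to be stretched but still unbroken. The forecaster thought that the moving hydrogen would sit between its two partners. It expected the proton transfer to run slightly ahead of the carbon-carbon cleavage. With the bonds changed to roughly the same middling degree, the forecaster judged that the transition state would be central.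

Now to what the calculation gives, geometry to begin with. The saddle point shows N8-H4 at 1.11 Å and O4-H4 at 1.46 Å and C1-C6 at 1.85 Å at the transition state. For the starting values, the calculation gives O4-H4 at 0.98 Å at the reactant end of the path and C1-C6 at 1.56 Å. Which motion carries the molecule over the top? The calculation gives a single imaginary frequency of 630i cm-1, and O4-H4 makes up 61% of the stretching of the three forming and breaking bonds in the imaginary mode.

How far has each bond come? A word on the measure: charges are IAO charges and bond orders are Wiberg bond orders in the IAO basis, at B3LYP-D3(BJ)/def2-SVP. By that measure, N8-H4 stands at 72% of its change in bond order at the transition state, and O4-H4 stands at 73% of its change in bond order. For the carbon-carbon bond, C1-C6 stands at 38% of its change in bond order. So the bonds have changed less evenly than the forecaster expected, with the proton transfer further ahead of the carbon-carbon cleavage. As for the sequence, along the path O4-H4 and N8-H4 change together, and along the path O4-H4 changes before C1-C6. On the whole course, the path has a single stage.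

Now you need energies, and with them a convention: what follows is electronic energy at ωB97M-V/def2-TZVP on geometries from B3LYP-D3(BJ)/def2-SVP in the gas phase wherever nothing else is named, with each barrier counted from the minimum at the reactant end of the path. The calculation gives a barrier of 27.1 kcal/mol in electronic energy above the minimum at the reactant end of the path at ωB97M-V/def2-TZVP//B3LYP-D3(BJ)/def2-SVP in the gas phase. For the step as a whole it gives a reaction energy of -10.2 kcal/mol in electronic energy between the minima at the two ends of the path at ωB97M-V/def2-TZVP//B3LYP-D3(BJ)/def2-SVP in the gas phase.

That leaves the verdicts, item by item. On the barrier: the blind forecast of 31.0 kcal/mol for the barrier in electronic energy above the minimum at the reactant end of the path at ωB97M-V/def2-TZVP//B3LYP-D3(BJ)/def2-SVP in the gas phase came out 3.9 kcal/mol too high. On the new bond to nitrogen: the blind forecast of 1.30 Å for N8-H4 at the transition state came out 0.19 Å too long. On the carbon-carbon bond: the forecast of 2.15 Å for C1-C6 came out 0.30 Å too long. On the place of the saddle point along the path: the blind forecast that the transition state would be central does not hold: the saddle point is late.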